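`C[C:8]1=[C:3](C#N)[C@H:10]2[CH2:9][CH2:7][C@@H:1]1[C:5](Cl)=[CH:4]2`

What has to happen to C10-C9, C1-C7 and C7-C9 in the step `C[C:8]1=[C:3](C#N)[C@H:10]2[CH2:9][CH2:7][C@@H:1]1[C:5](Cl)=[CH:4]2>>C[c:8]1[cH:1][c:5](Cl)[cH:4][cH:10][c:3]1C#N.[CH2:7]=[CH2:9]`?

The step drawn here, read from left to right, is a retro-Diels-Alder loss of an alkene from a bicyclooctadiene to an arene.

C10-C9 and C1-C7 break, and C7-C9 rises to a double bond. C7 and C9 are the two methylene carbons of the reactant, and they leave as one molecule, ethene, `C=C`.

What is the molecule that loses them? The reactant `C[C:8]1=[C:3](C#N)[C@@H:10]2[CH:4]=[C:5](Cl)[C@H:1]1[CH2:7][CH2:9]2` is a bicycle with C1 and C10 as its bridgeheads. Three two-carbon bridges run between these two atoms: C8-C3, C5-C4 and C7-C9. The first two of these bridges are drawn as double bonds.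

What remains once the third bridge has gone? The second product `C[c:8]1[cH:1][c:5](Cl)[cH:4][cH:10][c:3]1C#N` is a benzene ring with three substituents, and its ring runs C8, C1, C5, C4, C10, C3. C10-C3, C10-C4, C1-C8 and C1-C5, all drawn single in the reactant, gain double-bond character. C8-C3 and C4-C5, drawn double in the reactant, become bonds of the arene ring.

What sits at the reacting atoms? C8 carries a methyl group, C3 a cyano group and C5 a chlorine atom. C1, C10 and C4 each carry one hydrogen.

For both reaction energies the reactant side's energy is taken off the product side's: a difference between the separate, relaxed molecules of the two sides; a single level serves throughout, B3LYP-D3(BJ)/def2-SVP in the gas phase, for geometries and harmonic frequencies too; throughout this class one molecule becomes two; 298.15 K, every species an ideal gas at 1 atm.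

A correction of -17.0 kcal/mol leads from this step's reaction energy of 3.1 kcal/mol in electronic energy to -13.9 kcal/mol in free energy.

-13.6 kcal/mol is the entropy term by itself: splitting one molecule into two trades vibration for translation and rotation; beside the entropy term stands -3.4 kcal/mol of zero-point energy and thermal enthalpy.

Over 8,144 computed steps of every class in which one molecule becomes two (up to 24 non-hydrogen atoms), the median correction is -15.1 kcal/mol, four in five from -17.1 kcal/mol to -13.3 kcal/mol; without a class to go by, the estimate is the electronic reaction energy less 15.1 kcal/mol, give or take 2.0 kcal/mol. That margin comes from the steps counted, most of which lose a small molecule, and does not hold for every class: many steps that split a molecule take off about 18 kcal/mol.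

For the 149 steps counted in this class alone the correction has a median of -16.5 kcal/mol and spans -17.0 kcal/mol to -15.8 kcal/mol in four cases of five; this step lies at the lower end of that range.

Knowing the class sharpens the estimate: take 16.5 kcal/mol off the electronic reaction energy of a further step to reach the one in free energy, margin 0.7 kcal/mol, as far as that range reaches from the median; a margin here is on the correction alone, not on the reaction energy's own accuracy.

On this step the coarser rule gives -12.0 kcal/mol against -13.9 kcal/mol computed: 1.9 kcal/mol apart, inside the coarser rule's margin of 2.0 kcal/mol.

The class's rule, worked likewise: 3.1 kcal/mol less 16.5 kcal/mol gives -13.4 kcal/mol, 0.5 kcal/mol from the computed -13.9 kcal/mol, inside the class's margin of 0.7 kcal/mol; of the two the class's rule lands nearer.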